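Take the drawing at its word and nothing else on trust: `C1C[N+:4]([O-:3])=[CH:7]C1.C/[CH:8]=[CH:6]/C=O>>C[C@@H:8]1[O:3][N:4]2CCC[C@H:7]2[C@H:6]1C=O`. On the left stands a five-membered ring of N4, C7 and three methylene carbons. N4 carries a positive formal charge, O3 sits on N4 with a negative formal charge, and a double bond joins N4 to C7. C7 bears one hydrogen and has a ring methylene as its neighbour. The second partner is an open chain with a double bond between C6 and C8. C8 bears one hydrogen and a methyl group, while C6 bears one hydrogen and a formyl group. The step drawn here, read from left to right, is a 1,3-dipolar cycloaddition of a nitrone to an alkene.

Now read the right-hand side. O3 is joined to C8, and C7 is joined to C6: these are the two bonds that form. C7-N4 drops to a single bond, and so does C6-C8. O3, N4, C7, C6 and C8 make up a new five-membered ring, which shares N4 and C7 with the old ring. In the product as drawn, N4 and O3 carry no formal charge, and C6, C7 and C8 are all drawn as stereocentres. Heights and distances have to come from the calculation. The level is B3LYP-D3(BJ)/def2-SVP in the gas phase, the energies are given in electronic energy and a barrier is counted from the complex of the two partners, unless something else is named. The bond orders are of Wiberg's kind, in the IAO basis and the charges are IAO charges.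

Begin with the two pairs of atoms that must meet, C7 with C6 and O3 with C8: how far apart do they stand near the start of the stretch? In the calculation, once 4% of the stretch of the path in which the bonds change lies behind, the electronic energy at B3LYP-D3(BJ)/def2-SVP in the gas phase has come to 2.8 kcal/mol above the complex of the two partners; C7-C6 measures 2.78 Å (bond order 0.05), O3-C8 measures 2.41 Å (0.11).

Where does the transition state lie? 56% of the stretch of the path in which the bonds change lies before the transition state.

And how high does it stand? The calculation puts the climb at a barrier that comes to 11.9 kcal/mol in electronic energy above the complex of the two partners at B3LYP-D3(BJ)/def2-SVP in the gas phase. Beside it stands a barrier that comes to 13.0 kcal/mol in electronic energy above the complex of the two partners at ωB97M-V/def2-TZVP//B3LYP-D3(BJ)/def2-SVP in the gas phase.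

Going by bond order, how far have C7-C6 and O3-C8 come at that saddle point? The two forming bonds have made 45% of their change in bond order at the transition state, on average: by that measure (under 40% early, over 60% late) it is central; where it lies on the way, in per cent of the stretch, is another measure. The path runs in one stage.

Check the same two pairs again, C7 with C6 and O3 with C8: what do they show on the other side of the saddle point? Along the computed path, once 74% of the stretch of the path in which the bonds change lies behind, the electronic energy at B3LYP-D3(BJ)/def2-SVP in the gas phase has come to 7.5 kcal/mol above the complex of the two partners; C7-C6 measures 2.05 Å (bond order 0.57), O3-C8 measures 1.64 Å (0.74). At 74% of that stretch the path is not yet at its end: the energy there lies 18.4 kcal/mol above the minimum at the product end of the path. The step as drawn has a reaction energy of -10.9 kcal/mol in electronic energy between the minima at the two ends of the path at B3LYP-D3(BJ)/def2-SVP in the gas phase.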